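What barrier does this step have in two kinds of calculation, and what allowance does it give for a next step of its class? As drawn, `CC[N+:7](=[CH2:9])[O-:3].C1[CH:4]=[CH:6]1>>CC[N:7]1[CH2:9][C@H:4]2C[C@H:6]2[O:3]1` has an ethyl group on N7, and N7 also carries the methylene carbon C9 and the oxygen O3, while C4 and C6 each carry one hydrogen and one bond to the same ring methylene. The step drawn here, read from left to right, is a 1,3-dipolar cycloaddition of a nitrone to an alkene.

The nitrone holds the three-atom chain C9-N7-O3. C9 is joined to N7 by a double bond and bears two hydrogens. N7 bears the formal positive charge, and O3 bears the formal negative charge and is joined to N7 by a bond drawn single. The ethyl group is the only carbon substituent on the nitrone beyond C9. The alkene is cyclopropene, a three-membered ring whose double bond is C4-C6; its third ring member is an unlabelled methylene group.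

Two bonds form. C9-C4 joins the methylene end of the nitrone to one alkene carbon, and O3-C6 joins the oxygen to the other. In the same step, C9-N7 drops to a single bond, and so does C4-C6. The product is neutral as drawn and has a new five-membered ring of N7, C9, C4, C6 and O3, which shares C4-C6 with the three-membered ring. N7 now bears the ethyl group, C9 and O3, and C4 and C6 each bear one hydrogen and are drawn as stereocentres.

Electronic energies in the gas phase, barriers from the complex of the two partners; both levels on geometries from B3LYP-D3(BJ)/def2-SVP. The two molecules first bind to a complex that lies 5.3 kcal/mol below them at B3LYP-D3(BJ)/def2-SVP; from the separated molecules the saddle point stands at 1.9 kcal/mol: the barriers here count from the complex, where the climb starts. The depth of the complex is no sharp number here: in a double-zeta basis close partners borrow each other's basis functions, and that lowers both the complex and the transition state by a few kcal/mol against the separated molecules. The barrier of this step: 7.2 kcal/mol at B3LYP-D3(BJ)/def2-SVP; 10.3 kcal/mol at ωB97M-V/def2-TZVP; the move, +3.1 kcal/mol. Among the 386 steps of its class computed alike the median move is +2.8 kcal/mol; between +1.4 kcal/mol and +4.1 kcal/mol lie eight of ten: this step lies inside that span. The barrier at B3LYP-D3(BJ)/def2-SVP with the class's median added came within 1.4 kcal/mol of the barrier at ωB97M-V/def2-TZVP in eight of ten or more of these steps: allow for as much on a next step of the class. For this step too the sum came within the allowance: 10.0 kcal/mol, 0.3 kcal/mol from its barrier at ωB97M-V/def2-TZVP; with nothing added the two barriers lie 3.1 kcal/mol apart; this step is one of the 386 steps counted.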